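What barrier does the reaction `c1cc(ccc1-c1cccc2n(C[C:7]([O-:1])=O)c(=O)oc21)C(F)(F)F.C(=C)[CH2:8][Br:3]>>O=[C:7](Cn1c(=O)oc2c(cccc12)-c1ccc(cc1)C(F)(F)F)[O:1][CH2:8]C=C.[Br-:3]` have, and what are the lengths of its changing bonds at the transition state?

Seeing these structures, the forecaster pictured O1 attacking C8 from the back, with bromide leaving along a nearly collinear axis. It reasoned that the carbon-bromine bond would weaken as the new carbon-oxygen bond formed. The forecaster argued that the vinyl group should stabilise the transition state through overlap of its pi system with the p-like orbital at C8. It judged C8 to be primary and unhindered. The forecaster assumed that a bare carboxylate would be fairly reactive. It reasoned that the charge would be spread over two oxygens. It expected the ring nitrogen beside the methylene to pull density away and leave the carboxylate somewhat less basic. It thought the distant aryl group with its trifluoromethyl substituent would add a small further withdrawal. The forecaster reasoned that ion-dipole attraction would offset much of the intrinsic barrier. It reasoned that the free-energy cost of joining two molecules into one should then dominate the barrier. The forecaster expected the carbon-bromine bond to be clearly stretched at the saddle point and the forming carbon-oxygen bond to be long there.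

What happens here is an SN2 attack on an alkyl halide by a carboxylate.

In the allyl bromide C8 carries Br3, and in the substrate O1 sits on C7 of the carboxylate. Across the equation O1-C8 forms and C8-Br3 breaks.

Energies and coordinates rest on OrbMol v2, a neural network potential. Gas-phase free energy (298 K, 1 atm, low modes treated after Grimme) is meant, measured from the separated molecules, unless said otherwise.

Three pictures carry the answer: the reactants, the saddle point and the product. In the reactants, the allyl bromide shows C8-Br3 measuring 1.98 Å at the path's reactant end. The saddle point has C8-Br3 measuring 2.49 Å at the transition state, and the guess of 2.36 Å for C8-Br3 came out 0.13 Å too short. For the new bond, the computation finds an O1-C8 length of 2.05 Å at the transition state. The forecast of 2.05 Å for O1-C8 was right to the printed digit. The optimised ester has an O1-C8 distance of 1.46 Å at the product end.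

The charges and the Wiberg bond orders are those of GFN2-xTB. On that measure the transition state carries a bond order of 0.28 for O1-C8 in the transition state and a bond order of 0.48 for C8-Br3. The carboxylate bond C7-O1 stands at a bond order of 1.42 for C7-O1.

The question of height remains. For the step as a whole the calculation yields a 4.2 kcal/mol reaction energy between the isolated, relaxed molecules of the two sides. The climb to the transition state comes out as a barrier of 16.1 kcal/mol, and the blind forecast of 10.0 kcal/mol for the barrier was 6.1 kcal/mol too low. The path began from a single initial conformer. The potential mimics ωB97M-V/def2-TZVPD. The uphill reaction energy belongs to the gas phase, where nothing solvates the small halide ion; in a polar solvent such an alkylation as a rule runs downhill.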